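`C[N:2]=[C:5]=Nc1ccc([N+](=O)[O-])cc1.[O:3]=[CH:7][OH:9]`

Bonds to make and break, N2-H9, C5-O3 and O9-H9, all stand in `C[N:2]=[C:5]=Nc1ccc([N+](=O)[O-])cc1.[O:3]=[CH:7][OH:9]>>C[NH:2]/[C:5](=N/c1ccc([N+](=O)[O-])cc1)[O:3][CH:7]=[O:9]`. As drawn, from left to right, this step is an addition of a carboxylic acid to a carbodiimide over a ring of six, giving the O-acylisourea.

Left side, first molecule: `C[N:2]=[C:5]=Nc1ccc([N+](=O)[O-])cc1`. Its core is a chain of three atoms, N2, C5 and a second nitrogen, joined by two double bonds, with C5 in the middle and carrying no hydrogen. N2 carries a methyl group. The second nitrogen carries a benzene ring, and that ring has a nitro group para to the nitrogen.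

Left side, second molecule: `[O:3]=[CH:7][OH:9]`, formic acid. C7 holds a hydrogen of its own, a double bond to O3 and a single bond to O9, and O9 holds H9.

Right side: one molecule, `CN/C(=N/c1ccc([N+](=O)[O-])cc1)OC=O`.

Now the changes, atom by atom. H9 passes from O9 to N2: O9-H9 breaks and N2-H9 forms. C5-O3 forms as well, joining the two molecules. N2-C5 drops to a single bond, and N2 ends with three neighbours: the methyl carbon, the former H9 and C5. C5 ends with N2, O3 and the aryl-bearing nitrogen around it.

On the acid's side, O3-C7 drops to a single bond and C7-O9 rises to a double bond. The two oxygens have traded jobs: O3, the carbonyl oxygen of the acid, is now the bridge between C5 and C7, and O9, the hydroxyl oxygen of the acid, is now the carbonyl oxygen of a formyl group on O3.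

The geometries come from B3LYP-D3(BJ)/def2-SVP and stay the same at both levels; each reaction energy is taken between the separate, relaxed molecules of the two sides; all energies are electronic energies in the gas phase. At B3LYP/def2-SVP this step's reaction energy is -16.5 kcal/mol; at B3LYP-D3(BJ)/def2-SVP it is -21.4 kcal/mol: a shift of -4.9 kcal/mol. For this class (71 counted steps), shifts run from -6.2 kcal/mol to -4.8 kcal/mol in eight cases of ten, with a median of -5.4 kcal/mol; this step, one of those counted, lies inside that span. On a further step of the class, the class's rule gives that step's reaction energy at B3LYP-D3(BJ)/def2-SVP as the one at B3LYP/def2-SVP less 5.4 kcal/mol, give or take 0.8 kcal/mol, as far as that span reaches from the median; the margin is on the shift between the two levels alone, not on how accurate either level is. This step by the rule: -16.5 kcal/mol less 5.4 kcal/mol comes to -21.9 kcal/mol, against -21.4 kcal/mol at B3LYP-D3(BJ)/def2-SVP, a gap of 0.5 kcal/mol, inside the margin; taken over unchanged, the value at B3LYP/def2-SVP would lie 4.9 kcal/mol from the one at B3LYP-D3(BJ)/def2-SVP.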